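What could the forecaster see, and what was hidden from it? It saw the two drawn structures, `N[C:7]12N[C:3]1(O)[CH:5]=[N:1]2` and `N[c:7]1[nH][c:3](O)[cH:5][n:1]1`, the list of bonds that change, and the question asked. It saw no energy, no length and no bond order.

What do the drawings alone say? In the reactant a ring of three atoms and a ring of four atoms share one edge. That edge is C3-C7, and it breaks. C7 carries an amino group and is bonded to two ring nitrogens. C3 carries a hydroxyl group. What remains once the shared edge is gone is a single ring of five atoms.

How did the forecast proceed from there? The forecaster reasoned that opening both small rings at once into the flat five-membered product should release a great deal of energy. From so strong a drive it expected an early transition state. The forecaster thought that C3-C7 would be only moderately stretched at that point, and it guessed a length on that assumption. The forecaster argued that the nitrogen lone pairs around C7 would spread out whatever deficiency develops there as the bond stretches. It reasoned that the hydroxyl group on C3 should do the same service at the other end. The forecaster concluded that the barrier should lie below that of the parent hydrocarbon skeleton.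

What has to be known to test this? The shape of the path is the opening question, and the path runs in one stage. The length of the shared edge is next. The calculation gives C3-C7 at 1.48 Å at the reactant end of the path and C3-C7 at 1.74 Å at the transition state.

A length alone does not say how much bonding is left, and a convention is needed before anything can be said on that: the bond orders are of Wiberg's kind, in the IAO basis and the charges are IAO charges, at B3LYP-D3(BJ)/def2-SVP. The saddle point shows C3-C7 with a bond order of 0.50 at the transition state, and C3-C7 stands at 49% of its change in bond order. Around the ring the calculation finds C3-C5 with a bond order of 1.15, C5-N1 with a bond order of 1.63 and C7-N1 with a bond order of 0.98.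

Where does the charge go at the two ends of the edge? The calculation puts 0.31 e on C7 at the reactant end of the path and 0.19 e on C3. At the saddle point it puts 0.42 e on C7 at the transition state and 0.05 e on C3.

How high is the climb, and counted from where? For the energies, the level is ωB97M-V/def2-TZVP//B3LYP-D3(BJ)/def2-SVP in the gas phase and the energies are given in electronic energy, unless something else is named; a barrier is counted from the minimum at the reactant end of the path. The calculation gives a 14.1 kcal/mol barrier in electronic energy above the minimum at the reactant end of the path at ωB97M-V/def2-TZVP//B3LYP-D3(BJ)/def2-SVP in the gas phase. How much hangs on the choice of functional? On that point, the same saddle point gives a barrier in electronic energy above the minimum at the reactant end of the path in the gas phase of 11.4 kcal/mol at B3LYP-D3(BJ)/def2-SVP, 14.0 kcal/mol at M06-2X/def2-TZVP and 14.1 kcal/mol at ωB97M-V/def2-TZVP. For the whole step the calculation gives a reaction energy of -79.9 kcal/mol in electronic energy between the minima at the two ends of the path at ωB97M-V/def2-TZVP//B3LYP-D3(BJ)/def2-SVP in the gas phase.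

Now the guesses, one at a time. On the barrier, the blind forecast of 18.0 kcal/mol for the barrier in electronic energy above the minimum at the reactant end of the path at ωB97M-V/def2-TZVP//B3LYP-D3(BJ)/def2-SVP in the gas phase came out 3.9 kcal/mol too high. On the place of the saddle point along the path, the blind forecast that the transition state would be early does not hold: the transition state is central. On the length of the breaking bond, the blind forecast of 1.95 Å for C3-C7 at the transition state came out 0.21 Å too long.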